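In `C[C:8](=[CH2:9])[CH2:3][CH:6](C)[NH:4]C`, N4 carries a methyl group and the hydrogen H4, C6 carries a methyl group, and C8 carries a methyl group next to its methylene end C9. C3 is the methylene carbon that links C6 to C8. The step as drawn is `C[C:8](=[CH2:9])[CH2:3][CH:6](C)[NH:4]C>>C[C:8]([CH3:9])=[CH2:3].C/[N:4]=[CH:6]/C`.

Which bonds must change? C9-H4 forms, while N4-H4 and C6-C3 break. C6-N4 rises to a double bond, C8-C3 rises to a double bond, and C9-C8 drops to a single bond. H4, N4, C6, C3, C8 and C9 make up a ring of six atoms at the transition state. Two molecules leave the step, `C=C(C)C` and `C/C=N/C`.

What should such a step cost? The forecaster reasoned that breaking a carbon-carbon single bond in a neutral cyclic fragmentation would be costly. It thought that the methyl groups on C6 and N4 would help the new carbon-nitrogen double bond. The forecaster argued that nitrogen would be a willing hydrogen donor. The step should stay costly all the same.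

And how should it run? The forecaster pictured N4-H4 stretching first with H4 moving toward C9. It expected C9-H4 to close only on the arrival of H4. The transition state should sit roughly midway along the path. The forecaster expected a single concerted passage with no hidden intermediate.

The path can now be followed. The level is B3LYP-D3(BJ)/def2-SVP in the gas phase and the energies are given in electronic energy, unless something else is named; a barrier is counted from the minimum at the reactant end of the path. By bond order is meant the Wiberg bond order in the IAO basis, by charge the IAO charge. The bonds to look at are C9-H4, N4-H4 and C6-C3. 26% into the stretch of the path in which the bonds change, the electronic energy at B3LYP-D3(BJ)/def2-SVP in the gas phase stands at 27.2 kcal/mol above the minimum at the reactant end of the path; C9-H4 is 1.99 Å long (bond order 0.05), N4-H4 is 1.02 Å long (0.85), C6-C3 is 2.03 Å long (0.71).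

Where does the transition state lie? The transition state comes at 61% of the stretch of the path in which the bonds change. The blind forecast that the transition state would be central holds: judged by how far the bond changes have come, the transition state is central.

How high is the barrier? The calculation gives a barrier of 41.8 kcal/mol in electronic energy above the minimum at the reactant end of the path at B3LYP-D3(BJ)/def2-SVP in the gas phase. Beside it stands a barrier of 49.3 kcal/mol in electronic energy above the minimum at the reactant end of the path at ωB97M-V/def2-TZVP//B3LYP-D3(BJ)/def2-SVP in the gas phase. The blind forecast of 40.0 kcal/mol for the barrier in electronic energy above the minimum at the reactant end of the path at B3LYP-D3(BJ)/def2-SVP in the gas phase came out 1.8 kcal/mol too low, which counts as a hit.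

Do the bonds change together or one after the other? C6-C3 is half changed at 50% of the stretch of the path in which the bonds change. N4-H4 is half changed at 62% of that stretch, and C9-H4 is half changed at 63% of that stretch. C6-C3 leads both, so the forecaster's picture of N4-H4 stretching first does not hold. At the transition state, C6-C3 is further along than C9-H4, and at the transition state, N4-H4 is less advanced than C6-C3. N4-H4 and C9-H4 are about equally far along at the transition state. On the sequence, the blind forecast that N4-H4 would change before C9-H4 along the path stays open: the calculation does not settle it.

As for the profile, the forecast that the path would run in one stage holds: the path has a single stage.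

What remains of C6-C3 and N4-H4, and what has come of C9-H4? 99% into the stretch of the path in which the bonds change, the electronic energy at B3LYP-D3(BJ)/def2-SVP in the gas phase stands at 20.6 kcal/mol above the minimum at the reactant end of the path; C9-H4 is 1.11 Å long (bond order 0.88), N4-H4 is 1.91 Å long (0.06), C6-C3 is 2.63 Å long (0.04). At 99% of that stretch the path is not yet at its end: the energy there lies 11.9 kcal/mol above the minimum at the product end of the path. The step has an 8.7 kcal/mol reaction energy in electronic energy between the minima at the two ends of the path at B3LYP-D3(BJ)/def2-SVP in the gas phase.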